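Start with what the forecaster could see: the structures, the bonds that change, the level, the medium and the question asked. Every number of the calculation was hidden from it, so for the moment you stand where it stood. You have the same drawing: `C=CC[N:9]=[N+:7]=[N-:3].C[C:2]#[C:8]c1ncco1>>C=CC[n:9]1[n:7][n:3][c:8](-c2ncco2)[c:2]1C`. As drawn, from left to right, this step is a 1,3-dipolar cycloaddition of an azide to an alkyne. Partner A is `C=CC[N:9]=[N+:7]=[N-:3]`, which bears N3, N7 and N9, and partner B is `C[C:2]#[C:8]c1ncco1`, which bears C2 and C8. Read the atoms off the drawing. N3 is the terminal nitrogen of the azide, and N9 carries the allyl group. On the triple bond, C2 carries a methyl group and C8 carries an oxazole ring. Two bonds form, N9-C2 and N3-C8, and they close a five-membered ring in the product.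

What would you guess from that alone? The forecaster reasoned that the barrier would be that of an uncatalysed ring closure. It thought that an internal alkyne would be less activated than a terminal one. It assumed that the allyl group would change little. And the two forming bonds? The forecaster mistook N3 for the nucleophilic end, which in an azide is the substituted nitrogen, here N9. It mistakenly thought that C8 would be the more electrophilic alkyne carbon because the heteroaryl ring should withdraw density, but such a ring makes the far carbon, C2, the more electrophilic one. It expected N3-C8 to be the shorter bond at the transition state and N9-C2 to trail it. What about the look of that transition state? The forecaster judged that it would be central.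

Now open the calculation, beginning with geometry. The optimised structure has N9-C2 measuring 2.18 Å at the transition state. The forecast of 2.32 Å for N9-C2 is 0.14 Å longer than the calculated value and counts as a hit. Next comes N3-C8 measuring 2.24 Å. The forecast of 2.18 Å for N3-C8 is 0.06 Å shorter than the calculated value and counts as a hit. Side by side, N9-C2 at the transition state, 2.18 Å, is shorter than N3-C8, 2.24 Å. The guess that N3-C8 would be the shorter bond does not hold. The closed ring has N9-C2 measuring 1.36 Å at the product end of the path and N3-C8 measuring 1.37 Å.

Lengths alone give you no scale for progress, and progress needs a measure: the bond orders are of Wiberg's kind, in the IAO basis and the charges are IAO charges, at B3LYP-D3(BJ)/def2-SVP. The new bonds appear with N9-C2 with a bond order of 0.27 at the transition state and N3-C8 with a bond order of 0.27. Inside the two partners the structure has N9-N7 with a bond order of 1.45, N7-N3 with a bond order of 2.15 and C2-C8 with a bond order of 2.39. How much of the change is done? At the transition state, N9-C2 and N3-C8 are about equally far along, with a synchronicity of 0.98 at the transition state. On average the two forming bonds stand at 21% of their change in bond order at the transition state. The blind forecast that the transition state would be central does not hold: this is an early transition state. What does the path look like as a whole? The path has a single stage. Which pair of orbitals lies closer? The gap from the HOMO of partner B to the LUMO of partner A at B3LYP-D3(BJ)/def2-SVP, 5.6 eV, is smaller than the gap from the HOMO of partner A to the LUMO of partner B at B3LYP-D3(BJ)/def2-SVP, 6.1 eV.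

Now turn to the energies, and fix their convention: unless something else is named, an energy here is a free energy (low modes after Grimme, 1 M) at M06-2X/def2-TZVP on geometries from B3LYP-D3(BJ)/def2-SVP in the gas phase, and a barrier is counted from the complex of the two partners. Over the whole step the calculation has a reaction energy of -63.9 kcal/mol in free energy (low modes after Grimme, 1 M) between the minima at the two ends of the path at M06-2X/def2-TZVP//B3LYP-D3(BJ)/def2-SVP in the gas phase. Does a continuum medium move the barrier? Going from the gas phase to the SMD (solvation model based on density) continuum model of acetonitrile at B3LYP-D3(BJ)/def2-SVP, in electronic energy, moves the barrier, counted from the complex of the two partners, by 0.2 kcal/mol, which counts as about the same. For the other medium, going from the gas phase to the SMD (solvation model based on density) continuum model of toluene at B3LYP-D3(BJ)/def2-SVP, in electronic energy, moves the barrier, counted from the complex of the two partners, by 0.2 kcal/mol, which counts as about the same. How high, then, is the barrier? In the calculation, the barrier in free energy (low modes after Grimme, 1 M) above the complex of the two partners in the gas phase, always with the saddle point and the minima on both sides as optimised at B3LYP-D3(BJ)/def2-SVP, comes to 22.1 kcal/mol at B3LYP-D3(BJ)/def2-SVP, 21.4 kcal/mol at PBE0-D3(BJ)/def2-SVP, 23.1 kcal/mol at PBE0-D3(BJ)/def2-TZVP, 24.8 kcal/mol at ωB97X-D/def2-SVP and 27.4 kcal/mol at M06-2X/def2-TZVP. The blind forecast of 29.0 kcal/mol for the barrier in free energy (low modes after Grimme, 1 M) above the complex of the two partners at M06-2X/def2-TZVP//B3LYP-D3(BJ)/def2-SVP in the gas phase lies 1.6 kcal/mol over the calculated value and counts as a hit.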